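`CO[C:2]#[CH:1].C[S:6][OH:4]`

C1-H4 and C2-S6 have to be made and O4-H4 has to be broken in this reaction: `CO[C:2]#[CH:1].C[S:6][OH:4]>>CO[C:2](=[CH2:1])[S@@:6](C)=[O:4]`. The step drawn here, read from left to right, is a syn addition of a sulfenic acid to an alkyne over five centres, giving the vinyl sulfoxide. The left side holds two molecules. Methoxyacetylene is a terminal alkyne in which C1 carries one hydrogen and C2 carries the oxygen of the methoxy group. Methanesulfenic acid has S6 bonded to a methyl group and to O4, and O4 carries H4. The right side holds one molecule, in which C1-C2, drawn triple in the alkyne, is drawn double. H4 passes from O4 to C1, the carbon without oxygen, which becomes a terminal methylene carbon. S6 ends on C2, the carbon bearing the methoxy group. In the sulfoxide, O4 is drawn with a double bond to S6, a single bond in the acid, and S6 is drawn as a stereocentre of one defined configuration.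

The geometries come from B3LYP-D3(BJ)/def2-SVP and stay the same at both levels; a reaction energy is the difference between the separate, relaxed molecules of the two sides; the energies are electronic, in the gas phase. This step's reaction energy is -35.3 kcal/mol at B3LYP-D3(BJ)/def2-SVP and -42.1 kcal/mol at B3LYP-D3(BJ)/def2-TZVP; that is a shift of -6.8 kcal/mol. Over 289 counted steps of this class, the shift has its median at -5.9 kcal/mol; -6.6 kcal/mol to -4.5 kcal/mol holds eight of ten; this step, one of those counted, lies under that span. As to a further step of the class, its reaction energy at B3LYP-D3(BJ)/def2-SVP less 5.9 kcal/mol stands for the one at B3LYP-D3(BJ)/def2-TZVP, give or take 1.4 kcal/mol, that span's farthest reach from its median; the margin tells how well the one level can stand in for the other in this class, not how accurate either is. Applied to this step, the rule turns -35.3 kcal/mol into -41.2 kcal/mol (less 5.9 kcal/mol); at B3LYP-D3(BJ)/def2-TZVP the calculation gives -42.1 kcal/mol, a gap of 0.9 kcal/mol, inside the margin; since the margin is the span's longer side, a step beyond the end nearer the median can still lie inside it.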